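Four bonds change in `CC[C@H:3]1[C:6](=O)[CH:4]=[C:8]1C>>CC/[CH:3]=[C:8](/C)[CH:4]=[C:6]=O`. C6-C3 breaks. C6-C4 rises to a double bond. C8-C3 rises to a double bond. C4-C8 drops to a single bond. The reactant is a four-membered ring of C3, C6, C4 and C8. C3 carries the ethyl group and one hydrogen, C8 carries the methyl group, C6 carries the oxygen and C4 carries one hydrogen. Each of these groups stays on its carbon, and the product is an open chain.

The step drawn here, read from left to right, is an electrocyclic ring opening of a cyclobutenone to a vinylketene.

At which level was the saddle point of this step found? The saddle point and the minima on both sides were optimised at B3LYP-D3(BJ)/def2-SVP, and every other level here is a single point on those same geometries. Two questions are open. How high is the barrier at each level, and how far does the number differ from one level to the next? The level is B3LYP-D3(BJ)/def2-SVP in the gas phase and the energies are given in electronic energy, unless something else is named; a barrier is counted from the reactant at its lowest located minimum.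

What does each of the other levels do to the barrier? The names of the levels give an order, one functional after another, and within a functional one basis set after another. To start, going from B3LYP-D3(BJ)/def2-SVP to B3LYP/6-31G(d)//B3LYP-D3(BJ)/def2-SVP, in electronic energy in the gas phase, moves the barrier, counted from the reactant at its lowest located minimum, by 0.3 kcal/mol, which counts as about the same. Next, going from B3LYP-D3(BJ)/def2-SVP to B3LYP-D3(BJ)/def2-TZVP//B3LYP-D3(BJ)/def2-SVP, in electronic energy in the gas phase, lowers the barrier, counted from the reactant at its lowest located minimum, by 1.9 kcal/mol. The third level carries another name again: going from B3LYP-D3(BJ)/def2-SVP to PBE0-D3(BJ)/def2-SVP//B3LYP-D3(BJ)/def2-SVP, in electronic energy in the gas phase, raises the barrier, counted from the reactant at its lowest located minimum, by 2.8 kcal/mol. Then, going from B3LYP-D3(BJ)/def2-SVP to ωB97X-D/6-311+G(d,p)//B3LYP-D3(BJ)/def2-SVP, in electronic energy in the gas phase, raises the barrier, counted from the reactant at its lowest located minimum, by 3.8 kcal/mol. The series closes on one further level, where going from B3LYP-D3(BJ)/def2-SVP to ωB97X-D/def2-SVP//B3LYP-D3(BJ)/def2-SVP, in electronic energy in the gas phase, raises the barrier, counted from the reactant at its lowest located minimum, by 5.2 kcal/mol.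

Now the heights themselves, in the order of the shifts, with the geometry's own level at the head. With the saddle point and the minima on both sides kept as optimised at B3LYP-D3(BJ)/def2-SVP, the barrier in electronic energy above the reactant at its lowest located minimum in the gas phase comes to 29.9 kcal/mol at B3LYP-D3(BJ)/def2-SVP, 30.2 kcal/mol at B3LYP/6-31G(d), 28.0 kcal/mol at B3LYP-D3(BJ)/def2-TZVP, 32.8 kcal/mol at PBE0-D3(BJ)/def2-SVP, 33.7 kcal/mol at ωB97X-D/6-311+G(d,p) and 35.1 kcal/mol at ωB97X-D/def2-SVP.

One question is left: how do the two sides of the step stand in energy? Again the geometry's own level comes at the head, with a reaction energy of -1.1 kcal/mol in electronic energy between the separate, relaxed molecules of the two sides at B3LYP-D3(BJ)/def2-SVP in the gas phase. The two levels taken next in the series give a reaction energy of -0.1 kcal/mol in electronic energy between the separate, relaxed molecules of the two sides at B3LYP/6-31G(d)//B3LYP-D3(BJ)/def2-SVP in the gas phase and a reaction energy of -4.0 kcal/mol in electronic energy between the separate, relaxed molecules of the two sides at B3LYP-D3(BJ)/def2-TZVP//B3LYP-D3(BJ)/def2-SVP in the gas phase. The third level in the series gives a reaction energy of 3.7 kcal/mol in electronic energy between the separate, relaxed molecules of the two sides at PBE0-D3(BJ)/def2-SVP//B3LYP-D3(BJ)/def2-SVP in the gas phase. The final two levels give a reaction energy of 2.1 kcal/mol in electronic energy between the separate, relaxed molecules of the two sides at ωB97X-D/6-311+G(d,p)//B3LYP-D3(BJ)/def2-SVP in the gas phase and a reaction energy of 3.9 kcal/mol in electronic energy between the separate, relaxed molecules of the two sides at ωB97X-D/def2-SVP//B3LYP-D3(BJ)/def2-SVP in the gas phase.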